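Take the reaction as drawn: `C[B:9](C)[C@@H:4]1[CH:2]=[CH:3][CH:5]=[C:1]1c1cccc(F)c1>>C[B:9](C)[C@H:2]1[CH:4]=[C:1](c2cccc(F)c2)[CH:5]=[CH:3]1`. What sits at the atoms that react? C4 is the one saturated carbon of the ring, and you can see that it bears a hydrogen and the boron B9, which carries two methyl groups. On one side of C4 stands C1, which bears a phenyl ring with a fluorine in the meta position; on the other side stands C2, which bears a hydrogen. As drawn, from left to right, this step is a [1,5]-sigmatropic shift of a boryl group around a cyclopentadiene ring.

What do you have in the reactant `C[B:9](C)[C@@H:4]1[CH:2]=[CH:3][CH:5]=[C:1]1c1cccc(F)c1`? A five-membered carbon ring that runs C4, C2, C3, C5, C1 and back to C4. C2 and C3 are joined by a double bond, and so are C5 and C1, with a single bond between C3 and C5.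

Now, which bonds change? Start at the boron: B9-C4 breaks and B9-C2 forms. How many ring bonds change with them? Four. C2-C3 drops to a single bond, C5-C1 drops to a single bond, C4-C1 rises to a double bond, and C3-C5 rises to a double bond.

And what does the product `C[B:9](C)[C@@H:2]1[CH:3]=[CH:5][C:1](c2cccc(F)c2)=[CH:4]1` hold that is new? Its saturated carbon is C2, which bears a hydrogen and the dimethylboryl group. C4 now bears a hydrogen alone. C1 keeps its aryl ring, and C4 now stands between C1 and the boron-bearing C2.

The geometries come from B3LYP-D3(BJ)/def2-SVP; the barriers, electronic energies in the gas phase, count from the reactant at its lowest located minimum. From M06-2X/def2-TZVP to ωB97M-V/def2-TZVP this step's barrier goes from 3.3 kcal/mol to 3.9 kcal/mol: by +0.6 kcal/mol. Eight of ten of the 46 steps of its class computed alike show a move between 0.0 kcal/mol and +0.9 kcal/mol, with a median of +0.6 kcal/mol: this step lies inside that span. The barrier at M06-2X/def2-TZVP with the class's median added came within 0.6 kcal/mol of the barrier at ωB97M-V/def2-TZVP in eight of ten or more of these steps: allow for as much on a next step of the class. For this step too the sum came within the allowance: 3.9 kcal/mol, 0.0 kcal/mol from its barrier at ωB97M-V/def2-TZVP; with nothing added the two barriers lie 0.6 kcal/mol apart; this step is one of the 46 steps counted.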